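`C/[N+:1]([CH2-:4])=[CH:10]/[C:3](C)=O.FC(F)(F)[CH:6]=[CH2:2]>>C[N:1]1[CH2:4][C@H:6](C(F)(F)F)[CH2:2][C@H:10]1[C:3](C)=O`

`C/[N+:1]([CH2-:4])=[CH:10]/[C:3](C)=[O:8].N#CC[CH:6]=[CH2:2]>>C[N:1]1[CH2:4][C@@H:6](CC#N)[CH2:2][C@@H:10]1[C:3](C)=[O:8]`

The two reactions shown share their class: either one, taken from left to right as drawn, is a 1,3-dipolar cycloaddition of an azomethine ylide to an alkene.

Both the trifluoromethyl member and the cyanomethyl member start from the same azomethine ylide, which carries a methyl group on N1, an acetyl group on C10 and a methylene end at C4, with a positive charge on N1 and a negative one on C4. Each partner is an alkene whose double bond runs between C2, a terminal methylene, and C6. On the right-hand side each member has one product, a five-membered ring of N1, C4, C6, C2 and C10. That ring has two bonds that the left-hand side lacks: C10-C2 and C4-C6 form. C2-C6 drops to a single bond, the carbon-nitrogen double bond of the ylide becomes single as well, and the two formal charges are gone. The one group changed is the one on C6. In the trifluoromethyl member it is a trifluoromethyl group; in the cyanomethyl member it is a cyanomethyl group, where a methylene joins the cyano group to C6. On both sides of each reaction this group stands directly on C6, an atom whose bonds change: on the left an alkene carbon, on the right the ring carbon bonded to C4.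

The structures of reactants and products were optimised once, at B3LYP-D3(BJ)/def2-SVP, and both levels use them; the reaction energies compared are electronic ones, for the gas phase; reaction energies are ranked with their signs, the more negative being the lower, and not ranked at 1.0 kcal/mol or less apart; for both members the reaction energy is taken between the separate, relaxed molecules of the two sides, right-hand side less left-hand side. The trifluoromethyl member has a reaction energy of -45.6 kcal/mol at B3LYP/def2-SVP, the cyanomethyl member one of -44.2 kcal/mol; the trifluoromethyl member's reaction energy is the lower of the two, by 1.4 kcal/mol. For the reaction energy at B3LYP-D3(BJ)/def2-SVP the calculation returns -54.0 kcal/mol for the trifluoromethyl member and -51.8 kcal/mol for the cyanomethyl member; the two differ by 2.2 kcal/mol, with the trifluoromethyl member the lower. On paper, the cyanomethyl member's reaction forwards and the trifluoromethyl member's backwards add up to an exchange, whose energy is the cyanomethyl member's reaction energy less the trifluoromethyl member's. On going from B3LYP/def2-SVP to B3LYP-D3(BJ)/def2-SVP the reaction energy of the trifluoromethyl member shifts by -8.4 kcal/mol, the one of the cyanomethyl member by -7.6 kcal/mol: the difference goes from +1.4 kcal/mol to +2.2 kcal/mol, a change of 0.8 kcal/mol. The count for this class covers 381 pairs built from 354 reactions: 0.7 kcal/mol is the median size of a difference's change, 7.8 kcal/mol that of a reaction energy's shift; in eight pairs out of ten the change is 1.3 kcal/mol or less; a lower member is named at B3LYP/def2-SVP in 302 pairs; at B3LYP-D3(BJ)/def2-SVP that member stays lower in 269, gives way in 2, and the call is too close in 31; this pair is part of that count. Given a further pair from this class, estimate the difference at B3LYP-D3(BJ)/def2-SVP by the one at B3LYP/def2-SVP; eight times out of ten the two lie within 1.3 kcal/mol; of the 302 ranked pairs the ranking survives in 269; the 0.7 kcal/mol of a difference compares with 7.8 kcal/mol for a reaction energy on its own: at least double; the counts compare one setting with the other and give no verdict on either level. Carried over unchanged, this pair's difference would be off by 0.8 kcal/mol, within the 1.3 kcal/mol allowed; the ranking is the same both times: the trifluoromethyl member lies lower at B3LYP/def2-SVP and at B3LYP-D3(BJ)/def2-SVP.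

How often such an estimate holds was counted on some computed cases of the class; for further cases it may hold less often.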